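`CC(C)(C)O[C:8]1=[CH:2][C:5](=O)[C@@H:9]1C#N`

Start with the four-membered ring in front of you. C8 carries the tert-butoxy group through its oxygen, and it is doubly bonded to C2, which holds one hydrogen. C5 is the carbonyl carbon. C9 lies between C5 and C8, and it bears the cyano group and one hydrogen. Here is the step as drawn: `CC(C)(C)O[C:8]1=[CH:2][C:5](=O)[C@@H:9]1C#N>>CC(C)(C)O/[C:8]([CH:2]=[C:5]=O)=[CH:9]/C#N`

The step drawn here, read from left to right, is an electrocyclic ring opening of a cyclobutenone to a vinylketene.

Trace the bonds for yourself: C5-C9 breaks, C5-C2 rises to a double bond, C8-C9 rises to a double bond, and C2-C8 drops to a single bond.

What would you expect from these structures? The forecaster reasoned that the tert-butoxy group on C8 would donate into the opening pi system. It expected this extra delocalization to stabilise the transition state and to put the barrier under that of the unsubstituted ring. The forecaster reasoned that opening the four-membered ring would release energy. It expected the change from enone carbonyl to ketene to give part of that back. The conjugated backbone of the product should tip the balance toward the ketene, and the forecaster concluded that the opening would run downhill.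

How high is the climb, then? Settle the convention: barriers are counted from the minimum at the reactant end of the path; unless something else is named they are given in electronic energy, in the gas phase, at ωB97M-V/def2-TZVP//B3LYP-D3(BJ)/def2-SVP. The calculation gives a barrier in electronic energy above the minimum at the reactant end of the path at ωB97M-V/def2-TZVP//B3LYP-D3(BJ)/def2-SVP in the gas phase that comes to 22.8 kcal/mol. The blind forecast of 27.0 kcal/mol for the barrier in electronic energy above the minimum at the reactant end of the path at ωB97M-V/def2-TZVP//B3LYP-D3(BJ)/def2-SVP in the gas phase lies 4.2 kcal/mol over the calculated value.

Now change the kind of energy, one term at a time. Adding the vibrational ground state brings you to a barrier in electronic energy with zero-point energy above the minimum at the reactant end of the path at ωB97M-V/def2-TZVP//B3LYP-D3(BJ)/def2-SVP in the gas phase that comes to 21.3 kcal/mol. Next you meet a barrier in enthalpy above the minimum at the reactant end of the path at ωB97M-V/def2-TZVP//B3LYP-D3(BJ)/def2-SVP in the gas phase that comes to 21.3 kcal/mol. The step after that brings a barrier in free energy (harmonic, 1 atm) above the minimum at the reactant end of the path at ωB97M-V/def2-TZVP//B3LYP-D3(BJ)/def2-SVP in the gas phase that comes to 21.4 kcal/mol.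

What is the treatment of low modes after Grimme? Each vibration's entropy is placed between that of a harmonic oscillator and that of a free rotor, the softer the vibration the closer to the rotor, while zero-point energy and enthalpy stay harmonic. With it you have a barrier in free energy (low modes after Grimme, 1 atm) above the minimum at the reactant end of the path at ωB97M-V/def2-TZVP//B3LYP-D3(BJ)/def2-SVP in the gas phase that comes to 21.3 kcal/mol. Switch the standard state and you have a barrier in free energy (harmonic, 1 M) above the minimum at the reactant end of the path at ωB97M-V/def2-TZVP//B3LYP-D3(BJ)/def2-SVP in the gas phase that comes to 21.4 kcal/mol, and beside it a barrier in free energy (low modes after Grimme, 1 M) above the minimum at the reactant end of the path at ωB97M-V/def2-TZVP//B3LYP-D3(BJ)/def2-SVP in the gas phase that comes to 21.3 kcal/mol.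

Now keep the same geometries and change the level. The barrier in electronic energy above the minimum at the reactant end of the path in the gas phase, always with the saddle point and the minima on both sides as optimised at B3LYP-D3(BJ)/def2-SVP, comes to 19.7 kcal/mol at B3LYP-D3(BJ)/def2-SVP, 20.5 kcal/mol at B3LYP/6-31G(d), 25.4 kcal/mol at ωB97X-D/def2-SVP and 22.8 kcal/mol at ωB97M-V/def2-TZVP. How does each compare with the level of the geometry? Going from B3LYP-D3(BJ)/def2-SVP to B3LYP/6-31G(d)//B3LYP-D3(BJ)/def2-SVP, in electronic energy in the gas phase, moves the barrier, counted from the minimum at the reactant end of the path, by 0.9 kcal/mol, which counts as about the same. Then, going from B3LYP-D3(BJ)/def2-SVP to ωB97X-D/def2-SVP//B3LYP-D3(BJ)/def2-SVP, in electronic energy in the gas phase, raises the barrier, counted from the minimum at the reactant end of the path, by 5.8 kcal/mol.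

What does a surrounding continuum do? Going from the gas phase to a conductor-like polarizable continuum model of acetonitrile at B3LYP-D3(BJ)/def2-SVP, in electronic energy, moves the barrier, counted from the minimum at the reactant end of the path, by 0.2 kcal/mol, which counts as about the same. The second model of that medium adds that going from the gas phase to the SMD (solvation model based on density) continuum model of acetonitrile at B3LYP-D3(BJ)/def2-SVP, in electronic energy, moves the barrier, counted from the minimum at the reactant end of the path, by 0.1 kcal/mol, which counts as about the same. Then comes the other solvent: going from the gas phase to a conductor-like polarizable continuum model of toluene at B3LYP-D3(BJ)/def2-SVP, in electronic energy, moves the barrier, counted from the minimum at the reactant end of the path, by 0.0 kcal/mol, which counts as about the same, and going from the gas phase to the SMD (solvation model based on density) continuum model of toluene at B3LYP-D3(BJ)/def2-SVP, in electronic energy, moves the barrier, counted from the minimum at the reactant end of the path, by 0.4 kcal/mol, which counts as about the same.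

Where does the step lead? The path ends with a reaction energy of -0.8 kcal/mol in electronic energy between the minima at the two ends of the path at B3LYP-D3(BJ)/def2-SVP in the gas phase. The calculation sets beside it a reaction energy of 2.2 kcal/mol in electronic energy between the minima at the two ends of the path at ωB97M-V/def2-TZVP//B3LYP-D3(BJ)/def2-SVP in the gas phase. The blind forecast of -7.0 kcal/mol for the reaction energy in electronic energy between the minima at the two ends of the path at ωB97M-V/def2-TZVP//B3LYP-D3(BJ)/def2-SVP in the gas phase lies 9.2 kcal/mol under the calculated value.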